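`COC(=O)[C:3](/[CH:1]=[CH:5]/c1cccc(C#N)c1)=[N+:2]=[N-:8]`

Good, let us look at what has to happen to the bonds: C5-N8, C1-C3, C5-C1 and C3-N2 all concern us in `COC(=O)[C:3](/[CH:1]=[CH:5]/c1cccc(C#N)c1)=[N+:2]=[N-:8]>>COC(=O)[C:3]1=[CH:1][C@H:5](c2cccc(C#N)c2)[N:8]=[N:2]1`. C5-N8 forms between the terminal nitrogen N8 and the aryl-bearing vinyl carbon C5. C1-C3 rises to a double bond, and C5-C1 and C3-N2 each drop to a single bond. The ester group stays on C3 and the aryl ring with its cyano group stays on C5, which is a vinyl carbon on the left and carries four single bonds on the right. The product is drawn with a five-membered ring. As drawn, from left to right, this step is a 1,5-electrocyclisation of a vinyldiazo compound to a 3H-pyrazole.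

Between these two drawings stands one saddle point. How high is it? And when we quote its barrier, which number do we mean? We need a convention before we write anything down: the level is ωB97M-V/def2-TZVP//B3LYP-D3(BJ)/def2-SVP in the gas phase and the energies are given in electronic energy, unless something else is named; a barrier is counted from the minimum at the reactant end of the path. For this saddle point the calculation gives a barrier in electronic energy above the minimum at the reactant end of the path at ωB97M-V/def2-TZVP//B3LYP-D3(BJ)/def2-SVP in the gas phase that comes to 28.3 kcal/mol.

We now walk from that number through the other kinds of energy, one at a time. With the zero-point term in place, we arrive at a barrier in electronic energy with zero-point energy above the minimum at the reactant end of the path at ωB97M-V/def2-TZVP//B3LYP-D3(BJ)/def2-SVP in the gas phase that comes to 27.3 kcal/mol. Enthalpy is the next line on the board, with a barrier in enthalpy above the minimum at the reactant end of the path at ωB97M-V/def2-TZVP//B3LYP-D3(BJ)/def2-SVP in the gas phase that comes to 26.6 kcal/mol. Going from electronic energy to enthalpy at B3LYP-D3(BJ)/def2-SVP in the gas phase lowers the barrier, counted from the minimum at the reactant end of the path, by 1.7 kcal/mol. Free energy comes next, and the harmonic treatment brings a barrier in free energy (harmonic, 1 atm) above the minimum at the reactant end of the path at ωB97M-V/def2-TZVP//B3LYP-D3(BJ)/def2-SVP in the gas phase that comes to 28.6 kcal/mol. Going from electronic energy to free energy (harmonic, 1 atm) at B3LYP-D3(BJ)/def2-SVP in the gas phase moves the barrier, counted from the minimum at the reactant end of the path, by 0.2 kcal/mol, which counts as about the same. With the low modes treated after Grimme, we write a barrier in free energy (low modes after Grimme, 1 atm) above the minimum at the reactant end of the path at ωB97M-V/def2-TZVP//B3LYP-D3(BJ)/def2-SVP in the gas phase that comes to 28.2 kcal/mol.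

One more choice remains on the board. The standard state is the reference concentration or pressure at which every species is taken to stand when its free energy is quoted, and for dissolved species that is a fixed molar concentration. On the molar standard state, the harmonic treatment gives a barrier in free energy (harmonic, 1 M) above the minimum at the reactant end of the path at ωB97M-V/def2-TZVP//B3LYP-D3(BJ)/def2-SVP in the gas phase that comes to 28.6 kcal/mol. And with the low modes after Grimme on that standard state, the board carries a barrier in free energy (low modes after Grimme, 1 M) above the minimum at the reactant end of the path at ωB97M-V/def2-TZVP//B3LYP-D3(BJ)/def2-SVP in the gas phase that comes to 28.2 kcal/mol.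

Where does the step lead? The step shows a reaction energy of -1.7 kcal/mol in electronic energy between the minima at the two ends of the path at ωB97M-V/def2-TZVP//B3LYP-D3(BJ)/def2-SVP in the gas phase. The calculation also finds a reaction energy of 8.3 kcal/mol in electronic energy between the minima at the two ends of the path at B3LYP-D3(BJ)/def2-SVP in the gas phase.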